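`[BH3-:4][NH3+:9].COC(C/[CH:3]=[N:8]/C)OC>>[BH2:4][NH2:9].COC(C[CH2:3][NH:8]C)OC`

`[BH3-:4][NH3+:9].C/[N:8]=[CH:3]/CC1OCCO1>>[BH2:4][NH2:9].C[NH:8][CH2:3]CC1OCCO1`

The two reactions shown share their class: either one, taken from left to right as drawn, is a transfer of two hydrogens from an amine borane to an imine.

The dimethoxymethyl member and the 1,3-dioxolan-2-yl member differ in one group. In the dimethoxymethyl member, the carbon of that group bears two separate methoxy groups; in the 1,3-dioxolan-2-yl member, it bears two oxygens that a two-carbon bridge joins into a five-membered ring. The left-hand side of each reaction holds two molecules. One is the amine borane, in which B4 carries a formal negative charge and bears H4, while N9 carries a formal positive charge and bears H9. The other is the imine, with C3 and N8 joined by a double bond. The right-hand side also holds two molecules: an amine with a saturated carbon at C3, and a neutral molecule with two hydrogens on each of B4 and N9. In both members, H4-C3 and H9-N8 are new bonds on the right-hand side, B4-H4 and H9-N9 are gone, and C3-N8 drops to a single bond. On each side, the changed group sits on the methylene carbon attached to C3. That methylene carbon stands between the group and C3: the group is on no atom whose bonds change, and next to none.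

At neither level is a structure relaxed again: reactants and products stand as optimised at B3LYP-D3(BJ)/def2-SVP; neither the kind of energy nor the medium changes: each number is an electronic reaction energy in the gas phase; right-hand side less left-hand side, taken between the separate, relaxed molecules of the two sides: that is either member's reaction energy; two reaction energies within 1.0 kcal/mol of each other are too close to call; otherwise the more negative one is named as the lower.

At B3LYP/def2-SVP, -28.8 kcal/mol is computed as the reaction energy of the dimethoxymethyl member, -27.3 kcal/mol as that of the 1,3-dioxolan-2-yl member, so that the dimethoxymethyl member lies 1.5 kcal/mol lower.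

The dimethoxymethyl member has a reaction energy of -29.8 kcal/mol at B3LYP-D3(BJ)/def2-SVP, the 1,3-dioxolan-2-yl member one of -27.9 kcal/mol; the dimethoxymethyl member's reaction energy is the lower of the two, by 1.9 kcal/mol.

Run the 1,3-dioxolan-2-yl member's reaction forwards and the dimethoxymethyl member's backwards, on paper: the energy of that exchange is the 1,3-dioxolan-2-yl member's reaction energy less the dimethoxymethyl member's.

Putting B3LYP-D3(BJ)/def2-SVP in place of B3LYP/def2-SVP shifts the dimethoxymethyl member's reaction energy by -1.0 kcal/mol and the 1,3-dioxolan-2-yl member's by -0.6 kcal/mol: the difference goes from +1.5 kcal/mol to +1.9 kcal/mol, a change of 0.4 kcal/mol.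

In this class, where 151 pairs of 125 reactions are counted, the median sizes are 0.3 kcal/mol for the shift of a reaction energy and 0.2 kcal/mol for the change of a difference; in eight pairs out of ten the change stays at 0.7 kcal/mol or less; of 97 pairs with a lower member at B3LYP/def2-SVP, that member is still the lower at B3LYP-D3(BJ)/def2-SVP in 89, the other one in none, and the call is too close in 8; that count includes this pair.

If a further pair from the class is to be judged, the difference at B3LYP-D3(BJ)/def2-SVP can be put equal to the one at B3LYP/def2-SVP, a rule that is off by 0.7 kcal/mol or less eight times out of ten; the ranking is kept in 89 of 97 ranked pairs; one reaction energy alone shifts by 0.3 kcal/mol in the median, more than the 0.2 kcal/mol of a difference but short of double; the accuracy of either level is not what these counts test.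

Carried over unchanged, this pair's difference would be off by 0.4 kcal/mol, within the 0.7 kcal/mol allowed; the dimethoxymethyl member stays the lower member, at B3LYP/def2-SVP and at B3LYP-D3(BJ)/def2-SVP.

How often such an estimate holds was counted on some computed cases of the class; for further cases it may hold less often.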